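The groups around the reacting atoms can be read straight off the drawing: `C=C[C:6]#[N+:2][O-:3].CC(=O)C1=CC(=O)[CH:9]=[CH:8]C1=O>>C=C[C:6]1=[N:2][O:3][C@@H:8]2C(=O)C(C(C)=O)=CC(=O)[C@H:9]12`. The step drawn here, read from left to right, is a 1,3-dipolar cycloaddition of a nitrile oxide to an alkene. Partner A is `C=C[C:6]#[N+:2][O-:3]`, which bears N2, O3 and C6, and partner B is `CC(=O)C1=CC(=O)[CH:9]=[CH:8]C1=O`, which bears C8 and C9. On partner A, C6 carries a vinyl group and a triple bond to N2, and N2 carries O3, the atom with the formal negative charge. On partner B, C8 and C9 are the two ends of a ring double bond in a six-membered ring, and each of them is bonded to a ring carbonyl carbon. The acetyl group stands on the ring's other double bond, at the carbon that sits beside the carbonyl next to C8. Two bonds form, C6-C9 and O3-C8, and a five-membered ring closes through C6, N2, O3, C8 and C9. C9-C8 drops to a single bond, and C6-N2 drops to a double bond.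

The forecaster reasoned that the two ring carbonyls and the acetyl group should make partner B a very good acceptor. It reasoned that the filled orbital of partner A should feed the empty orbital of partner B. The forecaster mistakenly thought that the terminal carbon of the dipole would carry the larger coefficient in that filled orbital, which in a nitrile oxide is largest on the oxygen, and it expected that carbon to form a shorter, stronger bond than oxygen. C6-C9 was expected to stand clearly further developed than O3-C8 at the transition state. It guessed a distance for each of the two, and it expected the carbon-oxygen distance to be the longer one. The forecaster expected a low barrier, and it reasoned that the strong acceptor should bring the barrier down while the vinyl group should raise it only slightly.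

Now to the saddle point, where the optimised structure has 2.14 Å for C6-C9 and 2.25 Å for O3-C8 at the transition state. The same structure has a single imaginary frequency of 387i cm-1. The blind forecast of 2.15 Å for C6-C9 at the transition state was 0.01 Å too long, which counts as a hit. On the carbon-oxygen distance, the forecast of 2.40 Å for O3-C8 was 0.15 Å too long, which counts as a hit. The finished ring has a C6-C9 distance of 1.53 Å at the product end of the path and an O3-C8 distance of 1.46 Å.

The bond orders are of Wiberg's kind, in the IAO basis and the charges are IAO charges, at B3LYP-D3(BJ)/def2-SVP. How far along are the two new bonds at the saddle point? The optimised geometry carries C6-C9 with a bond order of 0.33 at the transition state and O3-C8 with a bond order of 0.24. C6-C9 has made 34% of its change in bond order, and O3-C8 has made 26% of its change in bond order. The blind forecast that C6-C9 would be further along than O3-C8 at the transition state has the numbers leaning in its favour: they put C6-C9 ahead, though not by enough on every measure for a firm call. The old framework is still in play, with C6-N2 with a bond order of 2.03 at the transition state, C9-C8 with a bond order of 1.50 and N2-O3 with a bond order of 1.41. The two forming bonds have made 30% of their change in bond order on average, and the saddle point is early. The path has a single stage.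

What does it cost to bend each molecule into that shape? What follows is electronic energy at ωB97M-V/def2-TZVP on geometries from B3LYP-D3(BJ)/def2-SVP in the gas phase, with each barrier counted from the complex of the two partners, wherever nothing else is named. The electronic distortion energy of partner B at B3LYP-D3(BJ)/def2-SVP in the gas phase, 5.1 kcal/mol, is smaller than that of partner A, 20.4 kcal/mol. Once bent, the two partners meet with an electronic interaction energy of -22.2 kcal/mol between the two distorted partners at the transition state at B3LYP-D3(BJ)/def2-SVP in the gas phase.

Now the height of the step: the calculation puts it at a 16.9 kcal/mol barrier above the complex of the two partners, in electronic energy at ωB97M-V/def2-TZVP//B3LYP-D3(BJ)/def2-SVP in the gas phase. For this height, the blind forecast of 10.0 kcal/mol for the barrier in electronic energy above the complex of the two partners at ωB97M-V/def2-TZVP//B3LYP-D3(BJ)/def2-SVP in the gas phase was 6.9 kcal/mol too low. Where does the step end? The path closes with a reaction energy that comes to -32.6 kcal/mol between the minima at the two ends of the path, in electronic energy at ωB97M-V/def2-TZVP//B3LYP-D3(BJ)/def2-SVP in the gas phase.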